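How close can a forecast made from the drawn structures alone come to what the calculation gives for this ring closure?

Start with what the forecaster could see, and what not. The two drawn molecules, the bonds that change and the question asked were in view, and no number of the calculation was. Let us look at those structures as if we had nothing else on the desk. Partner A is `O=[C:1]=[CH:3]Br`, which bears C1 and C3, and partner B is `[O:7]=[CH:8]C1CCC1`, which bears O7 and C8. In partner A, C1 is the central carbon, joined by one double bond to an oxygen and by another to C3, and C3 carries the bromine and a hydrogen. In partner B, C8 is the carbonyl carbon, doubly bonded to O7 and joined to a cyclobutyl group. The drawn product is a lactone with a four-membered ring, and the bromine and the cyclobutyl group stand on neighbouring ring carbons. Two bonds form, C3-C8 and C1-O7. The drawn double bond C3-C1 drops to a single bond, and C8-O7 drops to a single bond too.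

From these structures the forecaster reasoned that C1 was the strongly electrophilic end of partner A. It reasoned that O7 was the nucleophilic end of partner B. The forecaster expected the carbon-oxygen bond to be well on the way at the transition state, and it expected the carbon-carbon bond to be still long. The forecaster argued that the aldehyde oxygen was a weak nucleophile, and it expected the bromine to bring the barrier down somewhat. The forecaster concluded that the transition state should be early, with the carbon-carbon bond still long and partner A still nearly linear.

Now we open the calculation, one question at a time. Energies are given in electronic energy at ωB97X-D/def2-TZVP//B3LYP-D3(BJ)/def2-SVP in the gas phase, unless something else is named, and a barrier is counted from the separated molecules. What sort of point have we reached? The optimised saddle point has a single imaginary frequency of 310i cm-1, and the path runs in one stage.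

Next come the frontier orbitals of the separate molecules. For partner A we have the HOMO of partner A at -6.5 eV at B3LYP-D3(BJ)/def2-SVP and the LUMO of partner A at -2.3 eV at B3LYP-D3(BJ)/def2-SVP. For partner B the same two orbitals lie at the HOMO of partner B at -6.9 eV at B3LYP-D3(BJ)/def2-SVP and the LUMO of partner B at -0.8 eV at B3LYP-D3(BJ)/def2-SVP. Across the two partners, the gap from the HOMO of partner A to the LUMO of partner B at B3LYP-D3(BJ)/def2-SVP, 5.7 eV, is larger than the gap from the HOMO of partner B to the LUMO of partner A at B3LYP-D3(BJ)/def2-SVP, 4.6 eV. Which way does charge travel on the way to the transition state? By bond order is meant the Wiberg bond order in the IAO basis, by charge the IAO charge, at B3LYP-D3(BJ)/def2-SVP. Partner B has given up 0.14 e of charge at the transition state, and partner A has taken up 0.14 e of charge at the transition state.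

Now the cost of the climb. Each partner has to be distorted into its transition-state shape, and the distorted partners then interact. The 22.3 kcal/mol of electronic energy to distort partner A, the 5.2 kcal/mol of electronic energy to distort partner B and the electronic interaction energy of -15.0 kcal/mol between them add up to the barrier of 12.5 kcal/mol in electronic energy above the separated molecules at B3LYP-D3(BJ)/def2-SVP in the gas phase. The climb that concerns us here comes out as an 18.2 kcal/mol barrier in electronic energy above the separated molecules at ωB97X-D/def2-TZVP//B3LYP-D3(BJ)/def2-SVP in the gas phase. The blind forecast of 28.0 kcal/mol for the barrier in electronic energy above the separated molecules at ωB97X-D/def2-TZVP//B3LYP-D3(BJ)/def2-SVP in the gas phase lies 9.8 kcal/mol over the calculated value. The whole step, from start to finish, carries a reaction energy of -37.1 kcal/mol in electronic energy between the separate, relaxed molecules of the two sides at ωB97X-D/def2-TZVP//B3LYP-D3(BJ)/def2-SVP in the gas phase.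

Let us turn to the geometry. For the new carbon-carbon bond, the calculation has a C3-C8 distance of 1.54 Å at the product end of the path and a C3-C8 distance of 2.42 Å at the transition state. The forecast of 2.32 Å for C3-C8 is 0.10 Å shorter than the calculated value and counts as a hit. Now take the other new bond. Here the optimised path has a C1-O7 distance of 1.37 Å at the product end of the path and a C1-O7 distance of 1.66 Å at the transition state. The forecast of 1.82 Å for C1-O7 is 0.16 Å longer than the calculated value.

How far have the bonds come, then? For the two new bonds, the bond order of C3-C8 at the transition state, 0.27, is smaller than that of C1-O7, 0.55. The two drawn double bonds that are being given up stand at a bond order of 1.35 for C3-C1 at the transition state and a bond order of 1.42 for C8-O7. Measured against the whole path, C3-C8 has made 27% of its change in bond order, and C1-O7 has made 50% of its change in bond order. On average the two forming bonds stand at 38% of their change in bond order. The computed structure also has a synchronicity of 0.70 at the transition state. The blind forecast that the transition state would be early holds: this is an early transition state.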